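How far along its path does the saddle point of this step lie, and where does that place the step among others of its class?

At the reactant end of the path, the molecule is still an intact six-membered ring, `O=[S@@:6]1[CH2:4][C:1](C(F)F)=[CH:2][CH2:3][O:5]1`, whose atoms run S6, C4, C1, C2, C3, O5 and back to S6. The reaction as drawn is `O=[S@@:6]1[CH2:4][C:1](C(F)F)=[CH:2][CH2:3][O:5]1>>O=[S:6]=[O:5].FC(F)[C:1](=[CH2:4])[CH:2]=[CH2:3]`. As drawn, from left to right, this step is a retro-hetero-Diels-Alder loss of sulfur dioxide from a sultine to a diene.

In the reactant, S6 is bonded to three atoms: the ring atoms C4 and O5, and an oxygen outside the ring, to which it is doubly bonded. S6 is a stereocentre, and the drawing fixes its configuration. O5 is singly bonded to S6 and to C3. C3 and C4 are methylene carbons, each with two hydrogens. The one carbon-carbon double bond of the ring joins C1 and C2. C2 carries one hydrogen and lies between C1 and C3. C1 carries the difluoromethyl group and is bonded directly to C4, the carbon on sulfur. The two fluorines and the hydrogen of that group stand on its own carbon, which is bonded to C1 and is no part of the ring.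

Two bonds break: C4-S6, which ties the sulfur to carbon, and C3-O5, which ties the ring oxygen to carbon. These are the two links between the sulfur-oxygen unit and the four-carbon chain C4, C1, C2, C3, so the ring opens at both places and two molecules leave it. No pair of atoms that stood apart in the reactant becomes bonded. O5 stays on S6, and O5-S6 rises to a double bond. S6 then carries two doubly bonded oxygens in `O=S=O`.

On the carbon side, C1-C2 drops to a single bond. C4-C1 rises to a double bond. C2-C3 rises to a double bond. C3 and C4 become the methylene ends of the diene `[CH2:3]=[CH:2][C:1](=[CH2:4])C(F)F`, and the difluoromethyl group stays on C1, an inner carbon of that diene next to the end carbon C4. No hydrogen moves from one atom to another. At the saddle point the reacting atoms form a ring of six atoms, and the shape is exo.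

Energies are electronic, at B3LYP-D3(BJ)/def2-SVP in the gas phase, counted from the minimum at the reactant end of the path; how far a bond has come means the share made of its change in Wiberg bond order between the path's two ends. The step has a barrier of 24.3 kcal/mol and a reaction energy of +11.8 kcal/mol. The saddle point in numbers: C4-S6 2.34 Å (bond order 0.38) and C3-O5 1.97 Å (bond order 0.40). There the two breaking bonds have come 57% of their way on the mean; in its class, 276 steps computed alike, the median is 55% and eight of ten lie between 53% and 57%: this step lies at the upper edge of that span, within a point of its end. Of these steps the half with a reaction energy of +7.3 kcal/mol or under has its saddle points at a median of 54%, the other half at 56%: in this class the bonds have come less far at the saddle points of the less uphill steps; this step is of the more uphill half. Three classes computed alike, in the order of their median reaction energies, each with that median and with the median of how far the bonds have come at its saddle points: 207 steps of the kind a 1,3-dipolar cycloaddition of a nitrile ylide to an alkyne: -86.8 kcal/mol, 19%; 179 steps of the kind a [4+2] cycloaddition of an alpha-oxoketene with a carbonyl compound to a 1,3-dioxin-4-one: -23.6 kcal/mol, 23%; this step's own class, 276 steps: +7.3 kcal/mol, 55%. On a next step of this step's class allow for 2 points to either side of the class's median: eight of ten or more of its steps lie within that; less far the less uphill that next step is.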